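The reaction `c1ccc([N-:5][N+:8]#[CH:7])cc1.C/[CH:2]=[CH:3]/CO>>C[C@H:2]1[CH:7]=[N:8][N:5](c2ccccc2)[C@@H:3]1CO` requires two new bonds, C7-C2 and N5-C3. No bond is drawn as breaking outright. C7-N8 goes from a triple bond to a double bond and C2-C3 drops to a single bond, while N8 and N5 stay joined on both sides of the arrow. C7, N8 and N5 form a chain in `c1ccc([N-:5][N+:8]#[CH:7])cc1`, which carries its phenyl group on N5. C2 and C3 are the two ends of the carbon-carbon double bond in `C/[CH:2]=[CH:3]/CO`, where C2 bears the methyl group and C3 the hydroxymethyl group. The drawn product is a ring of five atoms, in the order C2, C7, N8, N5, C3.

The two ends of the chain can also meet the two ends of the double bond the other way round. In `c1ccc([N-:5][N+:8]#[CH:7])cc1.C/[CH:2]=[CH:3]/CO>>C[C@@H:2]1[N:5](c2ccccc2)[N:8]=[CH:7][C@H:3]1CO` the new bonds are C7-C3 and N5-C2, made from the same two molecules. The ring again has five atoms, now in the order C3, C7, N8, N5, C2. The two products differ in their connectivity: in `C[C@H:2]1[CH:7]=[N:8][N:5](c2ccccc2)[C@@H:3]1CO` N5 is bonded to the carbon bearing the hydroxymethyl group, and in `C[C@H:2]1[C@H:3](CO)[CH:7]=[N:8][N:5]1c1ccccc1` N5 is bonded to the carbon bearing the methyl group.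

This fork leaves several questions open. Where along each path does the transition state stand? What charge do the carbons carry there? How high is each barrier, and how wide is the gap between them? And how do the two reaction energies compare?

Each path passes through a transition state in which the reacting atoms form a ring of five atoms. Throughout, by bond order is meant the Wiberg bond order in the IAO basis, by charge the IAO charge, at B3LYP-D3(BJ)/def2-SVP. The calculation finds that the transition state is early in both paths. The three carbons taking part in the new bonds are C7, C2 and C3. The optimised structure shows C7 with a charge of -0.11 e at the transition state of path 1, C2 with a charge of -0.13 e and C3 with a charge of -0.14 e. The partners are exchanged on the other route: the carbon bonding to C7 is C2 on path 1 and C3 on path 2, and the carbon bonding to N5 is C3 on path 1 and C2 on path 2. The rival saddle point shows C7 with a charge of -0.13 e at the transition state of path 2, C2 with a charge of -0.11 e and C3 with a charge of -0.17 e.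

The energies carry one convention throughout: the setting, unless another is named: electronic energy, ωB97M-V/def2-TZVP//B3LYP-D3(BJ)/def2-SVP, the gas phase, with a barrier measured from the separated molecules. How high, then, are the two barriers? In the calculation, going from path 1 to path 2 raises the barrier in electronic energy above the separated molecules at ωB97M-V/def2-TZVP//B3LYP-D3(BJ)/def2-SVP in the gas phase by 2.6 kcal/mol, from 3.9 kcal/mol to 6.5 kcal/mol. On those two barriers, path 1 is favoured over path 2, of the paths computed.

What sets the two saddle points apart? Three measures of the reacting atoms can be placed side by side, and the two paths are about the same in the mean share of their change in bond order that the two forming bonds have made, the charge on N5 and the synchronicity, all at the transition state. Now the products of the two routes. Here the reaction energy in electronic energy between the separate, relaxed molecules of the two sides at ωB97M-V/def2-TZVP//B3LYP-D3(BJ)/def2-SVP in the gas phase on path 1, -70.8 kcal/mol, and that on path 2, -70.1 kcal/mol, are about the same. A second pair of numbers for these saddle points comes from the method that supplied their geometries: the barrier in electronic energy above the separated molecules at B3LYP-D3(BJ)/def2-SVP in the gas phase on path 1, -2.1 kcal/mol, is lower than that on path 2, 2.2 kcal/mol.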